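In `O=[c:4]1[o:8][c:1](-c2ccc(-c3ccncc3)cc2)[n:5][s:3]1>>O=[C:4]=[O:8].c1cc(-c2ccc([C:1]#[N+:5][S-:3])cc2)ccn1`, the bonds at stake are C1-O8 and S3-C4, which break, and C1-N5 and C4-O8, whose orders change; no bond is made between atoms that start apart. The step drawn here, read from left to right, is a loss of carbon dioxide from a 1,3,4-oxathiazol-2-one to a nitrile sulfide.

The reactant, `O=[c:4]1[o:8][c:1](-c2ccc(-c3ccncc3)cc2)[n:5][s:3]1`, is built on a five-membered ring of C4, O8, C1, N5 and S3. C4 lies between O8 and S3 and carries the exocyclic carbonyl oxygen. C1 lies between O8 and N5, has its double bond to N5, and carries the aryl substituent. N5 and S3 are joined to each other and close the ring; neither bears a substituent, and none of the five ring atoms bears a hydrogen. The aryl group on C1 is a benzene ring with a second substituent in the para position, a pyridine ring attached through the carbon opposite its nitrogen. These two six-membered rings take no part in the bond changes as drawn.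

C1-O8 and S3-C4 break, which opens the ring in two places and divides its atoms into two sets. C4-O8 rises to a double bond, and C4 now bears two doubly bonded oxygens in `O=C=O`. C1-N5 rises to a triple bond in `[S-:3][N+:5]#[C:1]c1ccc(-c2ccncc2)cc1`, where C1 bears the aryl group, N5 a formal positive charge and the terminal S3 a formal negative charge. The nitrogen-sulfur bond is the one ring bond drawn alike on both sides. The drawings give the connectivity at the two ends of the step and say nothing of the path between them.

Counted from the reactant at its lowest located minimum: electronic energies, gas phase, geometries from B3LYP-D3(BJ)/def2-SVP throughout. This step's barrier is 34.2 kcal/mol at B3LYP/def2-SVP and 34.0 kcal/mol at B3LYP-D3(BJ)/def2-SVP: it moves by -0.2 kcal/mol. Of its class 170 steps are computed alike: for them that move has a median of -0.2 kcal/mol, and eight of ten lie between -0.4 kcal/mol and -0.1 kcal/mol: this step lies inside that span. A small median move, -0.2 kcal/mol: what counts on a next step of this class computed alike is the allowance, 0.2 kcal/mol around the barrier at B3LYP/def2-SVP with the median added: it held in eight of ten or more of these steps. On this step itself 34.2 kcal/mol with the median added gives 34.0 kcal/mol, 0.0 kcal/mol from the 34.0 kcal/mol at B3LYP-D3(BJ)/def2-SVP: within that allowance; taken as it is, the barrier at B3LYP/def2-SVP misses that at B3LYP-D3(BJ)/def2-SVP by 0.2 kcal/mol; this step is one of the 170 steps counted. This step's barrier is better taken from ωB97M-V/def2-TZVP, which on the same geometries gives 41.9 kcal/mol.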